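`CCO[C:5](=[O:4])[N:9](C)[Si:8](C)(C)C`

The carbonyl carbon C5 bears the carbonyl oxygen O4, the nitrogen N9 and the oxygen of an ethoxy group. Besides C5, N9 bears a methyl group and the silicon Si8. Si8 carries three methyl groups of its own, and this trimethylsilyl group is the one that changes its place. The reaction as drawn is `CCO[C:5](=[O:4])[N:9](C)[Si:8](C)(C)C>>CCO/[C:5]([O:4][Si:8](C)(C)C)=[N:9]\C`.

On the left, Si8 is bonded to N9, and O4 is bonded to C5 alone, through a double bond. On the right, Si8 is bonded to O4, which now stands between C5 and Si8 with two single bonds. N9 is left with two neighbours, C5 and its methyl group, and the double bond at C5 now runs to N9. The trimethylsilyl group has thus passed from nitrogen to the carbonyl oxygen, along the chain of N9, C5 and O4. The atoms on the two sides are the same in number and kind: left and right are isomers, and one molecule is all that the step involves.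

Several groups stand apart from these changes. The ethoxy group stays on C5, the methyl group stays on N9, and the three methyl groups stay on Si8. The product is drawn as one of the two isomers about its carbon-nitrogen double bond, with the ethoxy group and the methyl group of N9 on the same side of it. What remains for the calculation is a single question: how high is the barrier on the path between these two structures?

Each number in a solvent rests on single points at the gas-phase geometries, in electronic energy at B3LYP-D3(BJ)/def2-SVP, and is set against the gas phase; the barrier is counted from the minimum at the reactant end of the path; up to 0.5 kcal/mol counts as about the same. In the calculation, the passage of Si8 from N9 to O4 has a barrier of 23.7 kcal/mol in the gas phase. Acetonitrile raises the barrier by 1.0 kcal/mol in the conductor-like model and raises it by 0.4 kcal/mol in SMD: the second counts as about the same as in the gas phase. Toluene raises the barrier by 0.5 kcal/mol in the conductor-like model and leaves it unchanged to the tenth of a kcal/mol in SMD: both count as about the same as in the gas phase. Acetonitrile and toluene leave the barrier about where the other does, 0.5 kcal/mol apart, both in the conductor-like model. By charge is meant the IAO charge. The labelled atoms are the silicon Si8, the nitrogen N9, the carbonyl carbon C5 and the carbonyl oxygen O4 of the drawn reactant: Si8-O4 forms, Si8-N9 breaks, N9-C5 rises to a double bond and C5-O4 drops to a single bond. At the transition state the labelled atoms bear about as much charge, signs aside, as at the reactant end of the path. Take 100 steps computed alike whose labelled atoms bear about as much charge, signs aside, at the transition state: acetonitrile in the conductor-like model lowers the barrier in 47 of them, leaves it about the same in 35 and raises it in 18; this step is among the 18 with the higher barrier; in SMD acetonitrile leaves this step's barrier about the same.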